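`[CoH:3]<-1(<-[C-]#[O+])(<-[C-:4]#[O+])(<-[CH2:2]=[CH:5]1CO[C@@]1(C(F)(F)F)OC(=O)Nc2c1cc(Cl)cc2)<-[C-]#[O+]`

The chlorinated benzene ring, the cyclic carbamate fused to it and the trifluoromethyl group are the same on both sides of this step, and the ether link still ties them to C5. The step takes the alkene complex of a cobalt hydride to a cobalt alkyl: `[CoH:3]<-1(<-[C-]#[O+])(<-[C-:4]#[O+])(<-[CH2:2]=[CH:5]1CO[C@@]1(C(F)(F)F)OC(=O)Nc2c1cc(Cl)cc2)<-[C-]#[O+]>>[Co:3](<-[C-]#[O+])([CH2:2][CH2:5]CO[C@@]1(C(F)(F)F)OC(=O)Nc2c1cc(cc2)Cl)(<-[C-:4]#[O+])<-[C-]#[O+]`. What happens here is a hydride shift from cobalt to the inner carbon of a bound alkene. Arrows mark atoms through which ligands lend electrons to the metal, and arrows from neighbouring carbons stand together for one side-on hold. C2 is the terminal carbon of the alkene, H3 is the hydride, and C4 belongs to one carbonyl. What sits on the metal? At the start Co3 carries three carbon monoxide ligands, alongside H3 and the alkene. Behind both geometries and energies stands a neural network potential named OrbMol v2; OrbMol v2 was fitted to ωB97M-V/def2-TZVPD, and a small network trained at this level on like steps corrected both geometries and energies. The complex was treated as a singlet at all three points.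

The forecaster saw the drawing, the kind of step, the method and a note on the starting form, but no number. The forecaster took the hydride to be axial, with C4 opposite H3 and the alkene roughly equatorial, and it reasoned that the alkene had to rotate before H3 could reach C5. It judged that the carbonyls drew electron density from the metal, which left the alkene easy to turn and the hydride fairly mobile, and it expected rotation and transfer to merge into one modest climb. It reasoned that the unsaturated alkyl, with its vacant site, would gain support from a developing contact between the metal and the new carbon-hydrogen bond, and that this contact would keep the saddle point low and fairly early to central. It expected the ring substituent on C5 to add crowding, as H3 had to reach the more substituted carbon while C2 stayed on the metal. It judged the trifluoromethyl group and the ring oxygen too remote to matter much, and it placed the barrier a little above that of a simple terminal alkene. At the saddle point it expected H3 to stay strongly held by cobalt, stretched only modestly, with C5 still some way from H3.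

How large is the barrier? Gas-phase electronic energy is meant, counted from the starting minimum. The path passes over a saddle point 11.4 kcal/mol above the start. One starting conformer lies behind the barrier. On the barrier the forecaster said 8.0 kcal/mol, which is 3.4 kcal/mol too low. The end lies at 0.4 kcal/mol against the start, which counts as level. Zero-point energy is not part of the electronic energies, while a hydrogen moves in this step.

Which contacts change? C5-H3 forms, and Co3-H3 and Co3-C5 pass into an agostic contact. The drawing leaves it out, but at the end H3 and C5 are still held by Co3, an agostic contact. How far has the hydrogen travelled? C5-H3 is 1.70 Å in the transition state and 1.16 Å in the product form. For C5-H3 at the transition state the guess came to 1.68 Å, 0.02 Å too short. Co3-H3 goes from 1.47 Å in the reactant form to 1.49 Å at the saddle point and to 1.78 Å in the product form. On Co3-H3 at the transition state the forecaster gave 1.53 Å, which is 0.04 Å too long. What happens to the alkene on the metal? Co3-C5 measures 2.12 Å at the transition state, against 2.06 Å in the reactant form and 2.24 Å in the product form. C5-C2 runs from 1.39 Å in the reactant form to 1.40 Å at the saddle and to 1.51 Å in the product form. Co3-C2 runs from 2.06 Å at the saddle point to 1.96 Å in the product form. The alkene starts turned across the bond from Co3 to H3 and has not fully lined up at the saddle point, and at the transition state the angle C2-Co3-H3 comes to 87°. What happens to the carbonyls? On Co3, C4 starts opposite H3, and at the end it stands beside H3, and in the reactant form Co3-C4 is 1.85 Å, at the saddle point 1.79 Å, in the product form 1.77 Å. How far does the study reach? One arrangement of the ligands was computed, and no other reactive group of the molecule was tested. The calculation did not choose which carbon ends on cobalt; the drawing set it.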